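Two bonds have to be made in `C=C[N:3]=[N+:5]=[N-:1].C[C:6]#[C:7]c1cccnc1>>C=C[n:3]1[n:5][n:1][c:6](C)[c:7]1-c1cccnc1`: N3-C7 and N1-C6. The drawing marks none for breaking. As drawn, from left to right, this step is a 1,3-dipolar cycloaddition of an azide to an alkyne.

Trust nothing until the atoms are read off. In the azide `C=C[N:3]=[N+:5]=[N-:1]` the vinyl group stands on N3, N5 is the middle atom of the chain with the formal positive charge, and N1 is its free end with the formal negative charge. In the alkyne `C[C:6]#[C:7]c1cccnc1` C6 carries the methyl group and C7 carries the pyridine ring. Read the new bonds against that drawing: N3 goes to the carbon with the pyridine ring, and N1 goes to the carbon with the methyl group. In the product `C=C[n:3]1[n:5][n:1][c:6](C)[c:7]1-c1cccnc1` the vinyl group stays on N3, which now has C7 as a neighbour. N1 has C6 as a neighbour, and N5 stands between N1 and N3. C6 keeps its methyl group and C7 keeps its pyridine ring. That product holds a five-membered ring of three nitrogen atoms and two carbon atoms. C7-C6 is drawn as a triple bond in the alkyne, N5-N1 as a double bond in the azide, and both are ring bonds in the product. The drawing alone says nothing about heights or distances along the way, so those have to come from the calculation.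

The terms come first. Energies are given in electronic energy at B3LYP-D3(BJ)/def2-SVP in the gas phase, unless something else is named, and a barrier is counted from the complex of the two partners. The bond orders are of Wiberg's kind, in the IAO basis.

How far is N3 from C7, and N1 from C6, at the opening of the stretch? At 3% of the stretch of the path in which the bonds change the electronic energy at B3LYP-D3(BJ)/def2-SVP in the gas phase is 16.0 kcal/mol above the complex of the two partners, with N3-C7 at 2.48 Å (bond order 0.07), N1-C6 at 2.48 Å (0.08).

Now the saddle point itself. Where does the transition state lie? The transition state lies at 29% of the stretch of the path in which the bonds change. And how far have the bond changes come at that saddle point? Judged by how far the bond changes have come at the transition state, 22% on average (under 40% early, over 60% late), the transition state is early; the per cent of the stretch says where it lies on the way, which is another measure. How high does it stand? The calculation finds a barrier in electronic energy above the complex of the two partners at B3LYP-D3(BJ)/def2-SVP in the gas phase that comes to 21.8 kcal/mol. Beside it stands a barrier in electronic energy above the complex of the two partners at ωB97M-V/def2-TZVP//B3LYP-D3(BJ)/def2-SVP in the gas phase that comes to 26.3 kcal/mol.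

Along the path the bonds change in one stage. N3-C7 and N1-C6 remain the bonds to watch. What lengths and bond orders do they reach at the close of the stretch? At 99% of the stretch of the path in which the bonds change the electronic energy at B3LYP-D3(BJ)/def2-SVP in the gas phase is 41.7 kcal/mol below the complex of the two partners, with N3-C7 at 1.48 Å (bond order 1.11), N1-C6 at 1.38 Å (1.27). The point at 99% of that stretch is not the path's end: its energy stands 19.2 kcal/mol above the minimum at the product end of the path. The step has a reaction energy in electronic energy between the minima at the two ends of the path at B3LYP-D3(BJ)/def2-SVP in the gas phase that comes to -60.9 kcal/mol.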